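`N#C[C:1]1=[C:7](C#N)[C@@:11]2(C3OCCO3)[CH:9]=[CH:8][C@@H:2]1[CH2:5][CH2:6]2`

Two cyano groups stand side by side, one on C1 and one on C7, and those two carbons share a double bond. Next to C7 is the bridgehead carbon C11, which carries a dioxolane ring: five atoms, two of them oxygen, joined to C11 through the acetal carbon between the oxygens. The other bridgehead, C2, is next to C1 and carries one hydrogen. The reaction as drawn is `N#C[C:1]1=[C:7](C#N)[C@@:11]2(C3OCCO3)[CH:9]=[CH:8][C@@H:2]1[CH2:5][CH2:6]2>>N#C[c:1]1[c:7](C#N)[c:11](C2OCCO2)[cH:9][cH:8][cH:2]1.[CH2:5]=[CH2:6]`. On the left, C2 and C11 are joined by three bridges of two carbons each: the alkene C7-C1, the alkene C8-C9 and the saturated bridge C5-C6. Any ring traced through two of these bridges has six atoms. The ring through C1, C7, C11, C9, C8 and C2 already has two double bonds. For the six-carbon ring of the product, C2 and C11 each have to let go of one bond to the saturated bridge. So C11-C6 and C2-C5 break, C5-C6 rises to a double bond, and C5 and C6 leave as ethylene. Two bonds break and none forms: one molecule goes in and two come out. C11-C7, C11-C9, C1-C2 and C2-C8, single on the left, gain double-bond character in the product ring. The two cyano groups and the dioxolane ring come through unchanged, on the neighbouring ring carbons C1, C7 and C11, while C9, C8 and C2 each keep one hydrogen. The two bonds that break are different as drawn: C11-C6 ends at the carbon with the dioxolane ring, C2-C5 at the carbon with the hydrogen.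

Energies are electronic, at B3LYP-D3(BJ)/def2-SVP; the barrier is counted from the minimum at the reactant end of the path; each number in a solvent rests on single points at the gas-phase geometries and is set against the gas phase; 0.5 kcal/mol or less counts as about the same. For this loss of ethylene the calculation finds a barrier of 31.2 kcal/mol in the gas phase. The conductor-like model lowers the barrier by 1.1 kcal/mol in acetonitrile and lowers it by 0.6 kcal/mol in toluene. SMD lowers the barrier by 0.5 kcal/mol in acetonitrile and raises it by 0.2 kcal/mol in toluene: both count as about the same as in the gas phase. The two continuum models part most for toluene: SMD gives a barrier 0.8 kcal/mol higher than the conductor-like model. By charge is meant the IAO charge. The labelled atoms are the ring carbons C1, C2, C7, C8, C9 and C11 and the methylene carbons C5 and C6: C11-C6 and C2-C5 break, C5-C6 rises to a double bond, and C11-C7, C11-C9, C1-C2, C2-C8, C7-C1 and C8-C9 become the bonds of the product ring. Signs aside, the labelled atoms bear about as much charge at the transition state as at the reactant end of the path. Of every 100 steps computed alike whose labelled atoms bear about as much charge, signs aside, at the transition state, acetonitrile in the conductor-like model lowers the barrier in 46, leaves it about the same in 36 and raises it in 18: this step is one of the 46 with the lower barrier; in SMD acetonitrile leaves this step's barrier about the same.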